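I need two new bonds in `C[C:6]#[N+:7][O-:9].FC(F)(F)Oc1cccc([CH:8]=[O:4])c1>>C[C:6]1=[N:7][O:9][C@H:8](c2cccc(OC(F)(F)F)c2)[O:4]1`: C6-O4 forms and O9-C8 forms. No bond is drawn as broken outright. O4-C8 drops to a single bond. C6-N7 is drawn triple on the left and double on the right.

As drawn, from left to right, this step is a 1,3-dipolar cycloaddition of a nitrile oxide to a carbonyl group.

I read the partners now. In `C[C:6]#[N+:7][O-:9]`, C6 carries the methyl group, N7 the positive charge and O9 the negative charge. In `[O:4]=[CH:8]c1cccc(OC(F)(F)F)c1`, C8 is the aldehyde carbon, and the benzene ring on it holds the trifluoromethoxy group in the meta position. The drawn product `C[C:6]1=[N:7][O:9][C@H:8](c2cccc(OC(F)(F)F)c2)[O:4]1` has a ring of five atoms: C6, N7, O9, C8 and O4.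

I need an energy scale. The level is B3LYP-D3(BJ)/def2-SVP in the gas phase, the energies are given in electronic energy and a barrier is counted from the complex of the two partners, unless something else is named. The saddle point and the minima on both sides were optimised there, and every other level is a single point on those structures. At the saddle point the reacting atoms form a ring of five atoms. How high is the barrier? What does each other level give for it? How far does each value stand from the geometry's own level?

I start from a barrier of 18.0 kcal/mol above the complex of the two partners, in electronic energy at B3LYP-D3(BJ)/def2-SVP in the gas phase. The next single point brings a barrier of 18.4 kcal/mol above the complex of the two partners, in electronic energy at B3LYP/def2-SVP//B3LYP-D3(BJ)/def2-SVP in the gas phase. Another functional enters with a barrier of 20.1 kcal/mol above the complex of the two partners, in electronic energy at ωB97X-D/def2-SVP//B3LYP-D3(BJ)/def2-SVP in the gas phase. Keeping that functional, I take a new basis set and get a barrier of 20.0 kcal/mol above the complex of the two partners, in electronic energy at ωB97X-D/def2-TZVP//B3LYP-D3(BJ)/def2-SVP in the gas phase. One further basis set brings a barrier of 20.0 kcal/mol above the complex of the two partners, in electronic energy at ωB97X-D/6-311+G(d,p)//B3LYP-D3(BJ)/def2-SVP in the gas phase. Then comes a barrier of 20.5 kcal/mol above the complex of the two partners, in electronic energy at M06-2X/def2-TZVP//B3LYP-D3(BJ)/def2-SVP in the gas phase.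

Now the far end of the path. I begin again at the geometry's own level, with a reaction energy that comes to -20.2 kcal/mol between the minima at the two ends of the path, in electronic energy at B3LYP-D3(BJ)/def2-SVP in the gas phase. The next entry is a reaction energy that comes to -21.2 kcal/mol between the minima at the two ends of the path, in electronic energy at B3LYP/def2-SVP//B3LYP-D3(BJ)/def2-SVP in the gas phase. I write down a reaction energy that comes to -26.9 kcal/mol between the minima at the two ends of the path, in electronic energy at ωB97X-D/def2-SVP//B3LYP-D3(BJ)/def2-SVP in the gas phase. Beside it goes a reaction energy that comes to -26.5 kcal/mol between the minima at the two ends of the path, in electronic energy at ωB97X-D/def2-TZVP//B3LYP-D3(BJ)/def2-SVP in the gas phase. I add a reaction energy that comes to -25.7 kcal/mol between the minima at the two ends of the path, in electronic energy at ωB97X-D/6-311+G(d,p)//B3LYP-D3(BJ)/def2-SVP in the gas phase. The list closes with a reaction energy that comes to -29.1 kcal/mol between the minima at the two ends of the path, in electronic energy at M06-2X/def2-TZVP//B3LYP-D3(BJ)/def2-SVP in the gas phase.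

Back to the barrier, and to the differences. What does the dispersion term do here? At B3LYP-D3(BJ)/def2-SVP, in electronic energy, the D3(BJ) dispersion term moves the barrier, counted from the complex of the two partners, by 0.4 kcal/mol: the two values count as about the same. I go on in the same order of levels. Next, with B3LYP-D3(BJ)/def2-SVP as the reference, ωB97X-D/def2-SVP//B3LYP-D3(BJ)/def2-SVP gives a barrier, counted from the complex of the two partners, that is 2.1 kcal/mol higher, in electronic energy in the gas phase. For the following basis set, with B3LYP-D3(BJ)/def2-SVP as the reference, ωB97X-D/def2-TZVP//B3LYP-D3(BJ)/def2-SVP gives a barrier, counted from the complex of the two partners, that is 2.0 kcal/mol higher, in electronic energy in the gas phase. I note too that with B3LYP-D3(BJ)/def2-SVP as the reference, ωB97X-D/6-311+G(d,p)//B3LYP-D3(BJ)/def2-SVP gives a barrier, counted from the complex of the two partners, that is 2.0 kcal/mol higher, in electronic energy in the gas phase. Finally, with B3LYP-D3(BJ)/def2-SVP as the reference, M06-2X/def2-TZVP//B3LYP-D3(BJ)/def2-SVP gives a barrier, counted from the complex of the two partners, that is 2.5 kcal/mol higher, in electronic energy in the gas phase.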